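The groups on the reacting atoms stand in the drawing of the step: `[O:4]=[CH2:2].[H]/N=C\[CH:3]([NH2:8])[CH2:9]N>>[H]/N=C\[CH:3]=[N:8]\[H].N[CH2:9][CH2:2][OH:4]`. A carbon-carbon bond forms, a hydrogen-oxygen bond forms, a carbon-carbon bond breaks, a hydrogen-nitrogen bond breaks, a carbon-nitrogen single bond becomes a double bond and a carbon-oxygen double bond becomes a single bond: this pattern the step shares with the other members of its class, steps that start from two molecules, all from a public data set, all recomputed at one level. Of a structure only the changing bonds, and which of them have an atom in common, decide on membership; 10 non-hydrogen atoms is the largest member's size. One reactant is formaldehyde, whose carbon C2 carries two hydrogens and a double bond to O4. The other is an open chain of three carbons with a nitrogen on each of them. An imine group stands at one end, and the methylene carbon C9 at the other end carries an amino group. The middle carbon C3 bears one hydrogen and the amino nitrogen N8, and it is bonded to both the imine carbon and C9. N8 carries two hydrogens, one of them H8. Between the two molecules, C2-C9 forms and C9-C3 breaks. In the same step, O4-H8 forms and H8-N8 breaks. C3-N8 rises to a double bond, and C2-O4 drops to a single bond. At the saddle point the reacting atoms form a ring of six atoms. Two molecules result. In one, C3 now bears a double bond to N8, which has one hydrogen, and the chain is a diimine of two carbons. The other is ethanolamine, in which the new bond joins C2 to C9 and O4 now bears the former H8 as a hydroxyl group. B3LYP-D3(BJ)/def2-SVP for energies, geometries and harmonic frequencies alike, ideal gases at 298.15 K and 1 atm each; in this class two molecules meet at the saddle point, and barriers count from the separated molecules. To reach a free energy of activation the electronic barrier is corrected for zero-point energy, for thermal enthalpy and, through minus the temperature times its change, for entropy. This step's barrier: 51.4 kcal/mol in electronic energy, 62.1 kcal/mol in free energy; the correction is +10.7 kcal/mol. Taken alone the entropy term amounts to +11.6 kcal/mol; joining two freely moving molecules into one unit at the saddle point trades translation and rotation for vibration. +11.3 kcal/mol is the median correction over 92 of the class's steps, and +9.6 kcal/mol to +12.6 kcal/mol holds four in five of them; the step told here lies inside that range. With only the electronic barrier of a further step in hand: add 11.3 kcal/mol, keep 1.7 kcal/mol as margin; at least four of five counted steps lay inside. 51.4 kcal/mol plus 11.3 kcal/mol makes 62.7 kcal/mol; computed: 62.1 kcal/mol; the gap, 0.6 kcal/mol, lies inside the margin. B3LYP-D3(BJ)/def2-SVP puts this step's electronic barrier too low: on the same geometries ωB97M-V/def2-TZVP gives 67.0 kcal/mol.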